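Notes on one step, for later. The forecaster saw the structures, the bonds that change, the level, the medium and what was asked, and it saw no number of the calculation. What it had in front of it was this: `C[C:6](C)=[CH2:5].Clc1ccc([C:2](=[O:4])[O:8][OH:9])cc1>>C[C:6]1(C)[CH2:5][O:9]1.Clc1ccc([C:2]([OH:4])=[O:8])cc1`.

The step drawn here, read from left to right, is an epoxidation of an alkene by a peracid (the Prilezhaev reaction). Partner A is `[CH2:5]=[C:6](C)C`, which bears C5 and C6, and partner B is `[O:4]=[C:2]([O:8][OH:9])c1ccc(Cl)cc1`, which bears C2, O4, H9, O8 and O9.

Reading the drawing: C6 carries two methyl groups and C5 is the methylene end of the double bond. In partner B the chain runs C2, O8, O9, H9, and O4 is the carbonyl oxygen on C2. Three bonds form and two break: C5-O9, C6-O9 and H9-O4 form, while O9-O8 and O9-H9 break. In the drawing C5-C6 drops to a single bond, C2-O4 drops to a single bond and O8-C2 rises to a double bond. The products are `CC1(C)CO1`, which has a ring of three atoms, and `O=C(O)c1ccc(Cl)cc1`.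

From these structures the forecaster reasoned that the two methyl groups on C6 would make the double bond a good nucleophile toward O9. It thought that the chlorine on the ring should make O4 a slightly better partner for H9 and weaken O9-O8, but it was probably mistaken about O4, since the chlorine withdraws electrons overall and should make O4 slightly less basic. The forecaster inferred from this pairing what the barrier above the complex of the two partners should be. It expected an early transition state. The forecaster pictured the carbon-oxygen bonds as still long at that point and O9-O8 as only modestly stretched. It reasoned that the transfer of H9 should have scarcely begun, so that O9-H9 would stay little perturbed and H9-O4 would remain a long contact. The forecaster concluded that the geometry should resemble the reactant side much more than the products.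

Now the calculation. The saddle point has a single imaginary frequency of 422i cm-1, and along the path the bonds change in one stage.

Take the hydrogen. Its bond to O9 runs from an O9-H9 distance of 0.99 Å at the reactant end of the path to an O9-H9 distance of 1.01 Å at the transition state. The forecast of 1.01 Å for O9-H9 is exactly the calculated value and counts as a hit.

For the bond that H9 makes to O4, the computed path gives an H9-O4 distance of 0.99 Å at the product end of the path and an H9-O4 distance of 1.64 Å at the transition state. The forecast of 1.60 Å for H9-O4 is 0.04 Å shorter than the calculated value and counts as a hit.

Now the heavy atoms. The oxygen-oxygen bond runs from an O9-O8 distance of 1.42 Å at the reactant end of the path to an O9-O8 distance of 1.82 Å at the transition state. On the carbon side, C6-O9 at the transition state, 2.16 Å, is longer than C5-O9, 2.07 Å. The finished ring has a C5-O9 distance of 1.43 Å at the product end of the path and a C6-O9 distance of 1.45 Å.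

Next, bond orders. The bond orders are of Wiberg's kind, in the IAO basis and the charges are IAO charges, at B3LYP-D3(BJ)/def2-SVP. For the two carbon-oxygen bonds the calculation has C5-O9 with a bond order of 0.32 at the transition state and C6-O9 with a bond order of 0.23. Around the oxygen that travels sit O9-O8 with a bond order of 0.53 and O9-H9 with a bond order of 0.72. The contact to O4 stands at H9-O4 with a bond order of 0.15. The rest of the frame shows C5-C6 with a bond order of 1.51, O8-C2 with a bond order of 1.30 and C2-O4 with a bond order of 1.56.

How far has each bond come? C5-O9 has covered 34% of the way to its product bond order, and C6-O9 has covered 26% of the way to its product bond order. O9-O8 has covered 46% of the way to its product bond order. H9-O4 has covered 14% of the way to its product bond order, and O9-H9 has covered 9% of the way to its product bond order. On average the several forming and breaking bonds stand at 26% of their change in bond order. The blind forecast that the transition state would be early holds: this is an early transition state.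

Bond by bond, at the transition state, C5-O9 is further along than O9-H9, and at the transition state, H9-O4 is less advanced than O9-O8. Along the path H9-O4 lags behind C5-O9, and along the path H9-O4 and O9-H9 change together.

Now the motion at the saddle point. Of the stretching of the several forming and breaking bonds in the imaginary mode, C5-O9 makes up 38%, and of the stretching of the several forming and breaking bonds in the imaginary mode, O9-O8 makes up 32%.

Now the charge. Partner A has given up 0.34 e of charge at the transition state, and partner B has taken up 0.34 e of charge at the transition state. At O8 the path runs from O8 with a charge of -0.16 e at the reactant end of the path to O8 with a charge of -0.34 e at the transition state. Among the frontier orbitals, the gap from the HOMO of partner A to the LUMO of partner B at B3LYP-D3(BJ)/def2-SVP, 4.6 eV, is smaller than the gap from the HOMO of partner B to the LUMO of partner A at B3LYP-D3(BJ)/def2-SVP, 7.8 eV.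

Last come the energies. Unless the sentence names something else, read every energy as electronic energy at M06-2X/def2-TZVP on geometries from B3LYP-D3(BJ)/def2-SVP in the gas phase and every barrier as measured from the complex of the two partners. The whole step comes with a reaction energy that comes to -60.0 kcal/mol between the minima at the two ends of the path, in electronic energy at M06-2X/def2-TZVP//B3LYP-D3(BJ)/def2-SVP in the gas phase. For the split into distortion and interaction, the 1.2 kcal/mol of electronic energy to distort partner A, the 25.7 kcal/mol of electronic energy to distort partner B and the electronic interaction energy of -17.4 kcal/mol between them add up to the barrier of 9.5 kcal/mol in electronic energy above the separated molecules at B3LYP-D3(BJ)/def2-SVP in the gas phase. The saddle point carries a barrier of 28.9 kcal/mol above the complex of the two partners, in electronic energy at M06-2X/def2-TZVP//B3LYP-D3(BJ)/def2-SVP in the gas phase. The blind forecast of 14.0 kcal/mol for the barrier in electronic energy above the complex of the two partners at M06-2X/def2-TZVP//B3LYP-D3(BJ)/def2-SVP in the gas phase lies 14.9 kcal/mol under the calculated value. M06-2X/def2-TZVP puts the barriers of this class too high, and here B3LYP-D3(BJ)/def2-SVP happens to be the better guide: in the gas phase it gives this step an electronic barrier of 16.4 kcal/mol above the complex of the two partners.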